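The step as drawn is `CC(=O)[N-:9]/[N+:2](C)=[N:5]/C.C1CC1[CH:4]=[CH2:6]>>CC(=O)[N:9]1[N:2](C)[N:5](C)[C@@H:4](C2CC2)[CH2:6]1`. As drawn, from left to right, this step is a 1,3-dipolar cycloaddition of an azimine to an alkene. The azimine `CC(=O)[N-:9]/[N+:2](C)=[N:5]/C` is an open chain of three nitrogens. N9 at one end carries the negative formal charge and an acetyl group, whose carbonyl carbon is bonded directly to it. N2 in the middle carries the positive formal charge and a methyl group. N5 at the other end carries a methyl group and is joined to N2 by a double bond. The alkene `C1CC1[CH:4]=[CH2:6]` has a cyclopropyl group on C4, attached through a ring carbon, and C4 also holds one hydrogen. C6 is a methylene end with two hydrogens. Two bonds form: N5-C4 and N9-C6. N5-N2 drops to a single bond, and C4-C6 drops to a single bond. The product `CC(=O)[N:9]1[N:2](C)[N:5](C)[C@@H:4](C2CC2)[CH2:6]1` is a neutral five-membered ring of N9, N2, N5, C4 and C6. C4 is a stereocentre in this product. No structure was relaxed in a solvent model: each such model acts on the gas-phase geometries as they are; barriers are told in electronic energy, at B3LYP-D3(BJ)/def2-SVP; the zero of every barrier is the separated molecules. In a conductor-like polarizable continuum model of acetonitrile this step's barrier is 11.3 kcal/mol; in the SMD (solvation model based on density) continuum model of acetonitrile it is 11.1 kcal/mol: a change of -0.2 kcal/mol. Taking the 224 counted steps of the class together, this change of model moves the barrier by -0.7 kcal/mol in the median; -1.2 kcal/mol to -0.3 kcal/mol covers eight of ten steps; this step belongs to those counted and lies above that span. If a further step of this class is in question, the barrier in the SMD model of acetonitrile is estimated as the one in the conductor-like model of acetonitrile less 0.7 kcal/mol; that estimate has a margin of 0.5 kcal/mol, the span's greatest distance from the median; no error of a continuum model is in that margin, only the spread of the shift; more than half of the median shift is margin here (0.5 kcal/mol of 0.7 kcal/mol): the direction carries to a further step, the size much less so. For the step at hand, 11.3 kcal/mol less 0.7 kcal/mol gives 10.6 kcal/mol, while the SMD model of acetonitrile gives 11.1 kcal/mol, a distance of 0.5 kcal/mol, inside the margin; with nothing taken off the gap would be 0.2 kcal/mol: on this step the rule does worse than leaving the barrier as it is; a step past the span's end nearer the median may still be inside the margin, which goes by the longer side. This step's numbers are for its endo transition state. On the same geometries the more reliable ωB97M-V/def2-TZVP puts this step's gas-phase barrier 7.6 kcal/mol higher than B3LYP-D3(BJ)/def2-SVP does.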